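In `C/[CH:3]=[CH:2]\[CH:8]=[O:5]` a methyl group sits on C3, at one end of the carbon-carbon double bond C3-C2, and the aldehyde group C8-O5 stands on C2. In `[CH2:6]=[C:7](C)c1ccccc1` the carbon C7 bears a methyl group and a phenyl ring, while C6 is a methylene end. The step as drawn is `C/[CH:3]=[CH:2]\[CH:8]=[O:5].C[C:7](c1ccccc1)=[CH2:6]>>C[C@H:3]1[CH:2]=[CH:8][O:5][C@@:7](C)(c2ccccc2)[CH2:6]1`.

The step drawn here, read from left to right, is a hetero-Diels-Alder reaction of a heterodiene with an alkene.

The new bonds are C3-C6 and O5-C7. C3-C2 drops to a single bond, C2-C8 rises to a double bond, C8-O5 drops to a single bond and C6-C7 drops to a single bond. The product `C[C@H:3]1[CH:2]=[CH:8][O:5][C@@:7](C)(c2ccccc2)[CH2:6]1` holds a six-membered ring made of C3, C2, C8, O5, C7 and C6.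

From the structures one would expect the methylene end C6 to attack C3. The forecaster reasoned that C6 would be the nucleophilic end of the alkene and that C3 would be the electron-poor carbon. The forecaster expected C3-C6 to form first. It argued that positive charge building at C7 would be stabilised by the methyl and phenyl groups. The forecaster expected O5-C7 to trail, as a bond between a weakly nucleophilic oxygen and a disubstituted carbon. The forecaster still expected a single stage with one transition state, because a charge-separated species would have nothing to hold it together. The forecaster judged the aldehyde to be only mildly electron-poor and expected a barrier to match. The forecaster concluded that the transition state would be central.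

Unless something else is named, an energy here is an electronic energy at B3LYP-D3(BJ)/def2-SVP in the gas phase and a barrier is counted from the complex of the two partners. This step's numbers are for its endo transition state. Endo and exo go by the alkene's methyl group here, and not by its aryl group. Throughout, the bond orders are of Wiberg's kind, in the IAO basis and the charges are IAO charges.

Where does the transition state lie? The transition state lies at 35% of the stretch of the path in which the bonds change. The blind forecast that the transition state would be central does not hold: judged by how far the bond changes have come at the transition state, 35% on average (under 40% early, over 60% late), the transition state is early; the per cent of the stretch says where it lies on the way, which is another measure.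

How do C3-C6 and O5-C7 compare at that point? At the transition state, O5-C7 is less advanced than C3-C6.

How high is the transition state? The calculation arrives at a barrier that comes to 30.0 kcal/mol above the complex of the two partners, in electronic energy at ωB97M-V/def2-TZVP//B3LYP-D3(BJ)/def2-SVP in the gas phase. The path's own profile has a barrier that comes to 25.4 kcal/mol above the complex of the two partners, in electronic energy at B3LYP-D3(BJ)/def2-SVP in the gas phase. The blind forecast of 24.0 kcal/mol for the barrier in electronic energy above the complex of the two partners at B3LYP-D3(BJ)/def2-SVP in the gas phase lies 1.4 kcal/mol under the calculated value and counts as a hit.

The atoms to look at on the descent are C3, C6, O5 and C7: once 51% of the stretch of the path in which the bonds change lies behind, the electronic energy at B3LYP-D3(BJ)/def2-SVP in the gas phase has come to 21.5 kcal/mol above the complex of the two partners; C3-C6 measures 1.67 Å (bond order 0.82), O5-C7 measures 2.37 Å (0.30). Attention stays on the same pair of bonds, C3-C6 and O5-C7: once 97% of that stretch lies behind, the energy has come to -4.2 kcal/mol; C3-C6 measures 1.54 Å (bond order 0.98), O5-C7 measures 1.60 Å (0.81).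

From the point at 97% of that stretch the energy has 16.2 kcal/mol yet to fall to the minimum at the product end of the path. The step as a whole has a -20.4 kcal/mol reaction energy between the minima at the two ends of the path, in electronic energy at B3LYP-D3(BJ)/def2-SVP in the gas phase.

Do C3-C6 and O5-C7 change together or one after the other? C3-C6 is half changed at 33% of the stretch of the path in which the bonds change, and O5-C7 is half changed at 66% of that stretch. The blind forecast that C3-C6 would change before O5-C7 along the path holds: along the path C3-C6 changes before O5-C7. On the shape of the path, the forecast that the path would run in one stage holds: the path runs in one stage.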